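The starting point is a drawing and the bonds it changes, with the level and the medium named and every number of the calculation out of sight: `C/[N:7]=[CH:8]/[CH:6]=[CH:4]\[O:1][C:9](=O)c1cc(F)cc(F)c1>>C[N:7](/[CH:8]=[CH:6]\[CH:4]=[O:1])[C:9](=O)c1cc(F)cc(F)c1`. As drawn, from left to right, this step is a 1,5-shift of an acyl group from oxygen to nitrogen. On the left, N7 carries a methyl group and is doubly bonded to C8, and C8 is joined through C6 and C4 to O1. O1 carries the acyl carbon C9, whose carbonyl group is attached to a phenyl ring bearing two fluorines. On the right, C9 sits on N7 in an amide, and O1 is the oxygen of an aldehyde at C4. N7-C9 forms and O1-C9 breaks in the same step. C8-C6 rises to a double bond, C4-O1 rises to a double bond, N7-C8 drops to a single bond, and C6-C4 drops to a single bond.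

The forecaster pictured N7 attacking C9 while O1 let go of it. It reasoned that the chain would bring the two ends within easy reach in a cyclic arrangement. The forecaster expected the lone pair on N7 to point toward C9 along an orbital-aligned approach. It argued that the two fluorines would pull electron density from C9 and make it a better electrophile. The departure of O1 should be eased by the developing double bond to C4; the forecaster mistakenly added a push from N7 relayed through the chain, where the imine in fact pulls electrons toward N7. The forecaster judged that an amide and a conjugated aldehyde would be more stabilizing than an imine and an enol ester. It reasoned that a clear descent would pull the transition state toward the reactant side, and it argued that partial pyramidalization at N7 and bending at the carbonyl would keep it near the middle. The forecaster inferred a barrier for an activated ester shifting within one molecule. N7-C9 should still be long at the transition state, and O1-C9 should be stretched beyond its normal ester length. The transition state itself was expected to be central.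

Now the energies. What follows is electronic energy at PBE0-D3(BJ)/def2-TZVP on geometries from B3LYP-D3(BJ)/def2-SVP in the gas phase wherever nothing else is named, with each barrier counted from the reactant at its lowest located minimum. For the step as a whole, the calculation yields a reaction energy in electronic energy between the separate, relaxed molecules of the two sides at PBE0-D3(BJ)/def2-TZVP//B3LYP-D3(BJ)/def2-SVP in the gas phase that comes to -4.7 kcal/mol. The saddle point between the two ends has a single imaginary frequency of 286i cm-1, and the path runs in one stage. The climb to that saddle point comes out as a barrier of 12.2 kcal/mol in electronic energy above the reactant at its lowest located minimum at PBE0-D3(BJ)/def2-TZVP//B3LYP-D3(BJ)/def2-SVP in the gas phase. The blind forecast of 22.0 kcal/mol for the barrier in electronic energy above the reactant at its lowest located minimum at PBE0-D3(BJ)/def2-TZVP//B3LYP-D3(BJ)/def2-SVP in the gas phase was 9.8 kcal/mol too high.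

The ester bond is the next question. The computed path opens with O1-C9 at 1.38 Å at the reactant end of the path and passes through O1-C9 at 1.53 Å at the transition state. The forecast of 1.80 Å for O1-C9 was 0.27 Å too long. On the nitrogen side, the computed structures have N7-C9 at 1.42 Å at the product end of the path and N7-C9 at 1.83 Å at the transition state. The forecast of 1.95 Å for N7-C9 was 0.12 Å too long, which counts as a hit.

Next come bond orders and charges. Bond orders are Wiberg bond orders in the IAO basis and charges are IAO charges, at B3LYP-D3(BJ)/def2-SVP. The two bonds in question show N7-C9 with a bond order of 0.47 at the transition state and O1-C9 with a bond order of 0.71. Along the chain, the same structure has N7-C8 with a bond order of 1.66 and C8-C6 with a bond order of 1.22. The far end of the chain carries C6-C4 with a bond order of 1.58 and C4-O1 with a bond order of 1.23. The nitrogen atom has a charge of -0.26 e on N7 at the reactant end of the path and a charge of -0.17 e on N7 at the transition state. The acyl carbon has a charge of 0.53 e on C9 at the reactant end of the path and a charge of 0.50 e on C9 at the transition state. The oxygen atom has a charge of -0.32 e on O1 at the reactant end of the path and a charge of -0.34 e on O1 at the transition state. N7-C9 makes up 82% of the stretching of the two forming and breaking bonds in the imaginary mode, and O1-C9 makes up 18% of the stretching of the two forming and breaking bonds in the imaginary mode. N7-C9 stands at 44% of its change in bond order at the transition state, and O1-C9 stands at 28% of its change in bond order. On average the two forming and breaking bonds stand at 36% of their change in bond order. The blind forecast that the transition state would be central does not hold: this is an early transition state.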